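I start with what is drawn. The dipole is `C[C:9](C#N)=[N+:8]=[N-:5]`. C9 carries a methyl group and a cyano group and is joined to N8, the central nitrogen; N5 is the terminal one. The partner is `[CH:7]#[CH:1]`, whose carbons C7 and C1 each bear one hydrogen. C9-C7 forms and N5-C1 forms, so a ring of five atoms closes. C7-C1 drops to a double bond. C9 ends up as a ring carbon with four single bonds, still holding both of its groups. The product is `C[C@@]1(C#N)C=CN=N1`.

How high is the climb? The forecaster reasoned that the cyano group stabilizes the diazo compound and makes its carbon end less nucleophilic. It reasoned that the plain alkyne offers nothing polarizing to compensate, so the electronic match should be mediocre. The forecaster judged that the small alkyne and the methyl group would add only a limited cost. For the reaction energy it expected a strong release from trading pi bonds for two sigma bonds. The forecaster thought that the lost conjugation of the cyano group would trim that gain.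

Now I need a convention: barriers are counted from the separated molecules; unless something else is named they are given in electronic energy, in the gas phase, at ωB97M-V/def2-TZVP//B3LYP-D3(BJ)/def2-SVP. The calculation gives a 16.2 kcal/mol barrier in electronic energy above the separated molecules at ωB97M-V/def2-TZVP//B3LYP-D3(BJ)/def2-SVP in the gas phase. On the barrier, the blind forecast of 13.0 kcal/mol for the barrier in electronic energy above the separated molecules at ωB97M-V/def2-TZVP//B3LYP-D3(BJ)/def2-SVP in the gas phase came out 3.2 kcal/mol too low. On the energy of the whole step, the blind forecast of -45.0 kcal/mol for the reaction energy in electronic energy between the separate, relaxed molecules of the two sides at ωB97M-V/def2-TZVP//B3LYP-D3(BJ)/def2-SVP in the gas phase came out 7.7 kcal/mol too high.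

Next I change the kind of energy, one rung at a time. According to the calculation, going from electronic energy to electronic energy with zero-point energy moves the barrier, counted from the separated molecules, by 1.0 kcal/mol, which counts as about the same. One rung on, going from electronic energy to enthalpy moves the barrier, counted from the separated molecules, by 0.0 kcal/mol, which counts as about the same. Then the calculation gives a 27.7 kcal/mol barrier in free energy (harmonic, 1 atm) above the separated molecules at ωB97M-V/def2-TZVP//B3LYP-D3(BJ)/def2-SVP in the gas phase. I can also treat the low modes after Grimme. There each vibration's entropy lies between that of a harmonic oscillator and that of a free rotor, closer to the rotor the softer the vibration is, while zero-point energy and enthalpy stay harmonic. With that treatment the calculation gives a 27.6 kcal/mol barrier in free energy (low modes after Grimme, 1 atm) above the separated molecules at ωB97M-V/def2-TZVP//B3LYP-D3(BJ)/def2-SVP in the gas phase. With the other standard state it gives a 25.7 kcal/mol barrier in free energy (low modes after Grimme, 1 M) above the separated molecules at ωB97M-V/def2-TZVP//B3LYP-D3(BJ)/def2-SVP in the gas phase.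

Last I keep the geometry and swap the level. The calculation finds that the same saddle point gives a barrier in electronic energy above the separated molecules in the gas phase of 13.1 kcal/mol at B3LYP-D3(BJ)/def2-SVP, 14.9 kcal/mol at B3LYP-D3(BJ)/def2-TZVP, 14.6 kcal/mol at M06-2X/6-31G(d), 12.3 kcal/mol at PBE0-D3(BJ)/def2-SVP and 16.2 kcal/mol at ωB97M-V/def2-TZVP. Against the geometry's own level, going from B3LYP-D3(BJ)/def2-SVP to B3LYP-D3(BJ)/def2-TZVP//B3LYP-D3(BJ)/def2-SVP, in electronic energy in the gas phase, raises the barrier by 1.8 kcal/mol. By the same comparison, going from B3LYP-D3(BJ)/def2-SVP to M06-2X/6-31G(d)//B3LYP-D3(BJ)/def2-SVP, in electronic energy in the gas phase, raises the barrier by 1.6 kcal/mol. For the remaining functional, going from B3LYP-D3(BJ)/def2-SVP to PBE0-D3(BJ)/def2-SVP//B3LYP-D3(BJ)/def2-SVP, in electronic energy in the gas phase, moves the barrier by 0.8 kcal/mol, which counts as about the same.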